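`C[C@H]1C[C@H:9]1[CH2:4][CH:2]=O`

A: A ring of four atoms at the saddle point, C9, C4, C2 and H9, holds every bond change in `C[C@H]1C[C@H:9]1[CH2:4][CH:2]=O>>C[C@H]1C[C:9]1=[CH2:4].O=[CH2:2]`.

B: Take the structures slowly. What is attached to what in the reactant?

A: It has a three-membered carbon ring with a methyl group on one ring carbon. Another ring carbon, C9, carries H9 and a side chain of C4 and C2, and C2 is the carbon of the aldehyde group. The three-membered ring is still there in `[CH2:4]=[C:9]1C[C@@H]1C`, where C9 is double-bonded to C4, and the second product is `C=O`.

B: Which bonds change, then?

A: C2-H9 forms. C9-H9 breaks, C4-C2 breaks, and C9-C4 rises to a double bond. The hydrogen passes from the ring carbon to the aldehyde carbon, and the side chain splits in two.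

B: Where were the structures found?

A: The saddle point and the minima on both sides were optimised at B3LYP-D3(BJ)/def2-SVP in the gas phase. Every other level is a single point on those structures.

B: Three things are open. How high is the saddle point at that level, what does the whole step cost, and how far does each number differ at the other levels?

A: What follows is electronic energy at B3LYP-D3(BJ)/def2-SVP in the gas phase wherever nothing else is named, with each barrier counted from the minimum at the reactant end of the path. The calculation gives a barrier in electronic energy above the minimum at the reactant end of the path at B3LYP-D3(BJ)/def2-SVP in the gas phase that comes to 83.7 kcal/mol. The two ends of the step are separated by a 36.7 kcal/mol reaction energy in electronic energy between the minima at the two ends of the path at B3LYP-D3(BJ)/def2-SVP in the gas phase.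

B: Begin with the same basis set. What does the step look like there?

A: The step has a barrier in electronic energy above the minimum at the reactant end of the path at B3LYP/def2-SVP//B3LYP-D3(BJ)/def2-SVP in the gas phase that comes to 83.4 kcal/mol. Its two ends are separated by a 36.2 kcal/mol reaction energy in electronic energy between the minima at the two ends of the path at B3LYP/def2-SVP//B3LYP-D3(BJ)/def2-SVP in the gas phase. Going from B3LYP-D3(BJ)/def2-SVP to B3LYP/def2-SVP//B3LYP-D3(BJ)/def2-SVP, in electronic energy in the gas phase, moves the barrier, counted from the minimum at the reactant end of the path, by 0.2 kcal/mol, which counts as about the same.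

B: Now the other basis set, one functional after the other. What about M06-2X/def2-TZVP?

A: Here the step has a barrier in electronic energy above the minimum at the reactant end of the path at M06-2X/def2-TZVP//B3LYP-D3(BJ)/def2-SVP in the gas phase that comes to 84.4 kcal/mol. Its ends are separated by a 36.9 kcal/mol reaction energy in electronic energy between the minima at the two ends of the path at M06-2X/def2-TZVP//B3LYP-D3(BJ)/def2-SVP in the gas phase. Going from B3LYP-D3(BJ)/def2-SVP to M06-2X/def2-TZVP//B3LYP-D3(BJ)/def2-SVP, in electronic energy in the gas phase, moves the barrier, counted from the minimum at the reactant end of the path, by 0.8 kcal/mol, which counts as about the same.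

B: And ωB97M-V/def2-TZVP?

A: That single point yields a barrier in electronic energy above the minimum at the reactant end of the path at ωB97M-V/def2-TZVP//B3LYP-D3(BJ)/def2-SVP in the gas phase that comes to 85.2 kcal/mol. For the two ends it yields a 37.7 kcal/mol reaction energy in electronic energy between the minima at the two ends of the path at ωB97M-V/def2-TZVP//B3LYP-D3(BJ)/def2-SVP in the gas phase. Going from B3LYP-D3(BJ)/def2-SVP to ωB97M-V/def2-TZVP//B3LYP-D3(BJ)/def2-SVP, in electronic energy in the gas phase, raises the barrier, counted from the minimum at the reactant end of the path, by 1.6 kcal/mol.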